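Both paths start from the same two molecules, the diene `o1[cH:1][cH:7][cH:3][cH:4]1` and the alkene `O=C/[CH:9]=[CH:8]/Cl`, and both run through the same change of bonds: `o1[cH:1][cH:7][cH:3][cH:4]1.O=C/[CH:9]=[CH:8]/Cl>>O=C[C@H:9]1[C@@H:1]2O[C@@H:4]([CH:3]=[CH:7]2)[C@@H:8]1Cl`. In the five-membered ring of the diene, C1 and C4 are the two carbons joined to the oxygen, and C7 and C3 lie between them. In the alkene, C9 carries the formyl group and C8 carries the chlorine. Two new bonds form, C1-C9 and C4-C8, and they join the ends of the diene to the two alkene carbons. C7-C3 rises to a double bond, while C1-C7, C3-C4 and C9-C8 each drop to a single bond. The oxygen stays bonded to C1 and C4, so it ends up as a bridge across the new six-membered carbon ring.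

The fork lies in the arrangement of the partners: the endo path leads to `O=C[C@@H:9]1[C@@H:8](Cl)[C@@H:4]2[CH:3]=[CH:7][C@H:1]1O2` and the exo path to `O=C[C@H:9]1[C@H:8](Cl)[C@@H:4]2[CH:3]=[CH:7][C@H:1]1O2`. These two products carry the same bonds and differ in configuration at C8 and C9. In the calculation, each path reaches a transition state in which the reacting atoms form a ring of six atoms, and the formyl group is s-cis to the C9-C8 double bond on both paths. Three questions stand open. How far has each new bond come at each transition state? How high is the barrier on each path? And do the two products lie apart in energy?

The progress of a bond is counted as the share of its change in bond order, and bond orders are Wiberg bond orders in the IAO basis, at B3LYP-D3(BJ)/def2-SVP. C4-C8 is the bond to the carbon with the chlorine, and C1-C9 is the bond to the carbon with the formyl group. Which of the two has come further on the endo path? C4-C8 is further along than C1-C9 at the endo transition state. The exo path poses the same question of the same two bonds, and at the exo transition state, C4-C8 is further along than C1-C9.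

How high do the two transition states stand? For the heights, energies are given in electronic energy at ωB97M-V/def2-TZVP//B3LYP-D3(BJ)/def2-SVP in the gas phase, unless something else is named, and a barrier is counted from the separated molecules. In the calculation, the barrier in electronic energy above the separated molecules at ωB97M-V/def2-TZVP//B3LYP-D3(BJ)/def2-SVP in the gas phase on the endo path, 19.7 kcal/mol, and that on the exo path, 20.3 kcal/mol, are about the same. The barrier in electronic energy above the separated molecules at ωB97M-V/def2-TZVP//B3LYP-D3(BJ)/def2-SVP in the gas phase of the exo path and that of the endo path lie 0.6 kcal/mol apart, which counts as about the same. On the choice between the two, the endo path and the exo path lie too close to name a winner.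

What then tells the two transition states apart? Set side by side, the two paths are about the same in the mean share of their change in bond order that the two forming bonds have made and the share of its change in bond order that C1-C9 has made, all at the transition state. C4-C8 is the bond left to compare. The share of its change in bond order that C4-C8 has made at the exo transition state, 58%, is smaller than that at the endo transition state, 65%. How evenly do the two forming bonds advance on each path? The synchronicity at the endo transition state, 0.55, is smaller than that at the exo transition state, 0.68. And where does each transition state stand on the way from the two molecules to the product? The transition state is central in both paths.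

The products come next, with the question of their energies. The reaction energy in electronic energy between the separate, relaxed molecules of the two sides at ωB97M-V/def2-TZVP//B3LYP-D3(BJ)/def2-SVP in the gas phase on the endo path, -11.5 kcal/mol, and that on the exo path, -12.2 kcal/mol, are about the same. A last look at the barriers goes to the method that produced the geometries: the barrier in electronic energy above the separated molecules at B3LYP-D3(BJ)/def2-SVP in the gas phase on the exo path, 16.4 kcal/mol, is higher than that on the endo path, 15.3 kcal/mol.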